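`C[NH:2][C:7](=O)[C:8]#[C:4]N`

What does a methyl group on N2 do to the shift of that nitrogen from C7 to C4?

Begin with the bonds that have to be made and broken: N2-C4 forms and N2-C7 breaks, while C7-C8 rises to a double bond and C8-C4 drops to a double bond. You can read the whole change in the drawing for the methyl member, `C[NH:2][C:7](=O)[C:8]#[C:4]N>>C[NH:2][C:4](N)=[C:8]=[C:7]=O`, and for the hydrogen member, `N[C:4]#[C:8][C:7](=O)[NH2:2]>>N[C:4](=[C:8]=[C:7]=O)[NH2:2]`. Look at what moves. N2 starts on the carbonyl carbon C7 and ends on C4, the carbon that already bears the amino group, two atoms along the chain. At the transition state the reacting atoms N2, C7, C8 and C4 form a ring of four atoms. The product in each case carries two nitrogens on C4 and a chain of cumulated double bonds ending at the oxygen.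

Now the one thing that differs. In the methyl member N2 carries a methyl group where the hydrogen member carries a hydrogen, and all else is the same in the two molecules. That group sits directly on a reacting atom: N2 is the atom that gains one bond and loses another. This puts two questions on the table. How high is the barrier in each member? And how far has each bond come at the top of the path?

Take the barrier. Barriers are counted from the minimum at the reactant end of the path; unless something else is named they are given in electronic energy, in the gas phase, at ωB97M-V/def2-TZVP//B3LYP-D3(BJ)/def2-SVP. In the calculation, going from the hydrogen member to the methyl member lowers the barrier in electronic energy above the minimum at the reactant end of the path at ωB97M-V/def2-TZVP//B3LYP-D3(BJ)/def2-SVP in the gas phase by 2.8 kcal/mol, from 58.5 kcal/mol to 55.7 kcal/mol.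

Now the transition states, one bond at a time. The bond orders are of Wiberg's kind, in the IAO basis, at B3LYP-D3(BJ)/def2-SVP. The methyl group stands on N2. The next bond to ask about is N2-C4, the one being made. How far has it come in each member? In the computed structures, the share of its change in bond order that N2-C4 has made at the transition state of the hydrogen member, 42%, and that at the transition state of the methyl member, 39%, are about the same. Now take the bond that N2 has to give up, in the same two structures. The share of its change in bond order that C7-N2 has made at the transition state of the hydrogen member, 36%, and the share of its change in bond order that N2-C7 has made at the transition state of the methyl member, 35%, are about the same.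

And the two bonds as a pair? The mean share of their change in bond order that the two forming and breaking bonds have made at the transition state of the hydrogen member, 39%, and that at the transition state of the methyl member, 37%, are about the same. How evenly do they change? The synchronicity at the transition state of the hydrogen member, 0.92, and that at the transition state of the methyl member, 0.94, are about the same. Where on the path does the saddle point lie? The transition state is early in both members.

Last, where does the step end, once the chain of double bonds is in place? By the calculation, the reaction energy in electronic energy between the minima at the two ends of the path at ωB97M-V/def2-TZVP//B3LYP-D3(BJ)/def2-SVP in the gas phase for the hydrogen member, -6.3 kcal/mol, is higher than that for the methyl member, -8.2 kcal/mol.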